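The forecaster thought of a tight triangle as soon as it saw the structures. I follow that thought, then I check it.

I read the drawing for myself. The reactant is `C#C[C@H]1[CH2:7][NH:1]1`, a ring of three atoms: one nitrogen and two carbons. One ring carbon carries the ethynyl group. The other ring carbon is C7, and it carries H7. N1 is bonded directly to C7. With labels the step reads `C#C[C@@H]1[NH:1][CH2:7]1>>C#C[C@@H]1[NH2+:1][CH-:7]1`. C7-H7 breaks. N1-H7 forms. The product `C#C[C@H]1[CH-:7][NH2+:1]1` is drawn with a formal negative charge on C7 and a formal positive charge on N1. Two bonds change, and the three reacting atoms make a ring of three.

Now the forecast. The forecaster reasoned that H7 would have to bridge two atoms that are already joined. It reasoned that both changing bonds would be bent in such an arrangement, and that the transfer should be difficult. Next it looked at the product. The forecaster argued that nothing directly on C7 could spread the negative charge. It reasoned that the ethynyl group on the other ring carbon could help only through induction. The forecaster judged that N1 would be a weak acceptor for a proton from such a carbon. It concluded that the product should lie very high. From that it inferred where the saddle point should sit: late. The forecaster pictured C7-H7 as largely gone there, and it pictured N1-H7 as close to made. The forecaster expected the barrier to stand only a little above the product.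

That is the expectation. I commit to it and turn to the calculation.

Geometry comes before anything else. C7-H7 is where the hydrogen begins, and the calculation gives C7-H7 measuring 1.10 Å at the reactant end of the path. N1-H7 is where it ends, and the calculation gives N1-H7 measuring 1.02 Å at the product end of the path. Between these ends stands the saddle point, where the calculation finds N1-H7 at 1.17 Å and C7-H7 at 1.39 Å at the transition state. The saddle point carries a single imaginary frequency of 1139i cm-1. On the course of the path, the path has a single stage.

How far has each bond changed? I need a convention here: charges are IAO charges and bond orders are Wiberg bond orders in the IAO basis, at B3LYP-D3(BJ)/def2-SVP. The calculation gives N1-H7 with a bond order of 0.53 at the transition state and C7-H7 with a bond order of 0.37. As progress, the two forming and breaking bonds have made 60% of their change in bond order on average. The calculation also gives a synchronicity of 0.98 at the transition state.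

Where does the charge go? I take C7. The calculation puts a charge of -0.15 e on C7 at the reactant end of the path, and then a charge of -0.34 e on C7 at the transition state. For the moving hydrogen it gives a charge of 0.14 e on H7 at the reactant end of the path and then a charge of 0.27 e on H7 at the transition state.

Now the energies. One convention, stated once: unless something else is named, an energy here is an electronic energy at ωB97M-V/def2-TZVP on geometries from B3LYP-D3(BJ)/def2-SVP in the gas phase, and a barrier is counted from the minimum at the reactant end of the path. How high does the product lie? The calculation gives a reaction energy of 52.0 kcal/mol in electronic energy between the minima at the two ends of the path at ωB97M-V/def2-TZVP//B3LYP-D3(BJ)/def2-SVP in the gas phase. How high is the saddle point? The calculation answers with three methods: on this one geometry the barrier in electronic energy above the minimum at the reactant end of the path in the gas phase comes to 69.5 kcal/mol at B3LYP-D3(BJ)/def2-SVP, 70.8 kcal/mol at M06-2X/def2-TZVP and 68.4 kcal/mol at ωB97M-V/def2-TZVP. At the last of these levels, the saddle point stands further above the product than the forecaster expected.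

Now I go through the guesses one at a time.

On the height: the blind forecast of 68.0 kcal/mol for the barrier in electronic energy above the minimum at the reactant end of the path at ωB97M-V/def2-TZVP//B3LYP-D3(BJ)/def2-SVP in the gas phase came out 0.4 kcal/mol too low, which counts as a hit.

On the place of the saddle point: the blind forecast that the transition state would be late holds: the saddle point is late.

On the bond to nitrogen: the blind forecast of 1.20 Å for N1-H7 at the transition state came out 0.03 Å too long, which counts as a hit.

On the bond to carbon: the forecast of 1.50 Å for C7-H7 came out 0.11 Å too long, which counts as a hit.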